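`C[C:2]#[N+:8][CH2-:6].C/[CH:1]=[CH:4]/C1OCCO1>>C[C:2]1=[N:8][CH2:6][C@H:4](C2OCCO2)[C@H:1]1C`

`C[C:2]#[N+:8][CH2-:6].C/[CH:1]=[CH:4]/CC#N>>C[C:2]1=[N:8][CH2:6][C@@H:4](CC#N)[C@@H:1]1C`

Read from left to right, both reactions drawn here are of one class: each is a 1,3-dipolar cycloaddition of a nitrile ylide to an alkene.

The single change between the two structures is the group on C4 of the alkene: the 1,3-dioxolan-2-yl member carries a 1,3-dioxolan-2-yl group there, and the cyanomethyl member a cyanomethyl group. The first of these groups is a saturated five-membered ring with two oxygen atoms, attached through the carbon that lies between the oxygens. The second is a methylene group bearing a cyano group. Otherwise the alkene is the same in both reactions: a double bond between C1 and C4, a methyl group on C1, and the two substituents drawn trans. The other partner is one nitrile ylide, a chain of C2, N8 and C6, with a methyl group on C2, a triple bond from C2 to N8, a formal positive charge on N8 and a formal negative charge on the methylene carbon C6. In both reactions two bonds form, C2-C1 and C6-C4, and no bond breaks. C1-C4 drops to a single bond, and C2-N8 to a double bond. The changed group therefore sits directly on an atom that gains a bond. Each product is a five-membered cyclic imine with one ring nitrogen, and its ring runs through N8, C6, C4, C1 and C2.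

The zero of both barriers is the separated molecules; a gap is called only where it is larger than 1.0 kcal/mol; the kind of energy and the medium stay the same throughout: electronic energy, in the gas phase; no structure is optimised anew for either level: the geometries are those of B3LYP-D3(BJ)/def2-SVP.

At B3LYP/def2-SVP, the 1,3-dioxolan-2-yl member has a barrier of 9.6 kcal/mol and the cyanomethyl member one of 11.5 kcal/mol, a gap of 1.9 kcal/mol with the 1,3-dioxolan-2-yl member as the lower.

For the 1,3-dioxolan-2-yl member the barrier at B3LYP-D3(BJ)/def2-SVP is 2.9 kcal/mol, for the cyanomethyl member it is 2.7 kcal/mol; the gap, 0.2 kcal/mol, is too close to call.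

The barriers move by -6.7 kcal/mol for the 1,3-dioxolan-2-yl member and by -8.8 kcal/mol for the cyanomethyl member between B3LYP/def2-SVP and B3LYP-D3(BJ)/def2-SVP; with its sign, as the cyanomethyl member's barrier less the 1,3-dioxolan-2-yl member's, the gap reads +1.9 kcal/mol and then -0.2 kcal/mol: a move of 2.1 kcal/mol.

Over 128 counted pairs, made of 130 reactions of this class, barriers move by 7.5 kcal/mol in the median, gaps by 0.5 kcal/mol, each taken without its sign; in eight of ten pairs the gap moves by 1.2 kcal/mol at most; taken over the 90 pairs whose gap is called at B3LYP/def2-SVP: the same order at B3LYP-D3(BJ)/def2-SVP in 79, the other order in none, too close to call in 11; this pair is one of those counted.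

For a further pair of this class, the gap at B3LYP/def2-SVP stands for the gap at B3LYP-D3(BJ)/def2-SVP, give or take 1.2 kcal/mol in eight cases of ten; the barriers themselves move at least twice as far: 7.5 kcal/mol in the median against 0.5 kcal/mol; these numbers are on the change of level alone, not on how true either level is.

The gap of this pair moves by 2.1 kcal/mol, which lies beyond the 1.2 kcal/mol that covers eight cases of ten; the pair's order, called at B3LYP/def2-SVP, comes too close to call at B3LYP-D3(BJ)/def2-SVP.

How often such an estimate holds was counted on some computed cases of the class; for further cases it may hold less often.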